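In `C[S:8][O:5][C:4]1([C:1]#[C:2]C2CCC2)CCC1>>C[S@:8](=[O:5])[C:2](C1CCC1)=[C:1]=[C:4]1CCC1`, the bond to make is C2-S8 and the bond to break is C4-O5. As drawn, from left to right, this step is a [2,3]-sigmatropic rearrangement of a propargylic sulfenate to an allenyl sulfoxide. The starting material, `C[S:8][O:5][C:4]1([C:1]#[C:2]C2CCC2)CCC1`, has a chain of sulfur and oxygen on a ring carbon: S8 bears a methyl group and O5, and O5 is bonded to C4. C4 is a member of a cyclobutane ring and also bears the alkyne carbon C1. The other alkyne carbon, C2, bears a cyclobutyl group. At the saddle point the reacting atoms C2, C1, C4, O5 and S8 form a ring of five atoms. In the product, `C[S@:8](=[O:5])[C:2](=[C:1]=[C:4]1CCC1)C1CCC1`, S8 bears the methyl group, a new bond to C2 and a double bond to O5, and it is drawn as a stereocentre. C2-C1, a triple bond in the reactant, is a double bond here. C1-C4 rises to a double bond, which makes C2, C1 and C4 an allene, with the cyclobutyl group and the sulfur on C2 and the cyclobutane ring at C4.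
The geometries come from B3LYP-D3(BJ)/def2-SVP; the barriers, electronic energies in the gas phase, count from the reactant at its lowest located minimum. 24.3 kcal/mol at B3LYP/def2-SVP, 22.4 kcal/mol at B3LYP-D3(BJ)/def2-SVP: this step's barrier moves by -1.9 kcal/mol between the two. The class's own record, 138 steps computed alike: a median move of -2.6 kcal/mol, eight of ten from -3.9 kcal/mol to -0.5 kcal/mol: this step lies inside that span. Take the barrier at B3LYP/def2-SVP of a next step computed alike and add the median of its class; the barrier at B3LYP-D3(BJ)/def2-SVP should lie within 2.1 kcal/mol of that: the sum lay that near in eight of ten or more of the steps counted. Left as they are, this step's two barriers are 1.9 kcal/mol apart; the median puts the sum at 21.7 kcal/mol, a distance of 0.7 kcal/mol: within the allowance. None of the 138 steps counted is this step.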